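`C[C:2](=[O:10])[C:3](C1OCCO1)=[C:1]=[O:4].CO[C:8]#[CH:5]>>CO[c:8]1[o:10][c:2](C)[c:3](C2OCCO2)[c:1](=[O:4])[cH:5]1`

`C[C:2](=[O:10])[C:3](C1OCCO1)=[C:1]=[O:4].C[C:8]#[CH:5]>>C[c:2]1[o:10][c:8](C)[cH:5][c:1](=[O:4])[c:3]1C1OCCO1`

The two reactions shown share their class: either one, taken from left to right as drawn, is a [4+2] cycloaddition of an alpha-oxoketene with an alkyne to a 4H-pyran-4-one.

One change between the two: the group on C8, a methoxy group in the methoxy member and a methyl group in the methyl member. The left-hand side of each has two molecules. The first is the same in both members, a ketene: C1 carries O4 and is doubly bonded to C3, and C3 also carries a dioxolane ring and the acetyl carbon C2, whose carbonyl oxygen is O10. The second is the alkyne, with C8 triply bonded to C5 and a hydrogen on C5. The right-hand side of each is one molecule with a six-membered ring, running O10, C8, C5, C1, C3, C2 and back to O10, with O4 on C1 as a carbonyl oxygen outside the ring.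

Two bonds stand on the right-hand side that the left-hand side lacks: O10-C8 and C1-C5. No connection between two atoms is lost. As drawn, C2-C3 rises to a double bond, O10-C2 drops to a single bond, C3-C1 drops to a single bond, and C8-C5 drops from a triple to a double bond.

On the left-hand side the changed group sits directly on the alkyne carbon C8, next to C5. On the right-hand side it sits on the same atom, now a ring carbon between O10 and C5. So on both sides it stands on an atom whose bonds change.

What is compared throughout is the electronic reaction energy at B3LYP-D3(BJ)/def2-SVP; structures are not part of the comparison: reactants and products are the gas-phase ones in both media; lower means more negative or less positive, and a lower member is named only where the two differ by more than 1.0 kcal/mol; either member's reaction energy is a difference between the separate, relaxed molecules of the two sides: right-hand side less left-hand side.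

In the gas phase the reaction energy of the methoxy member is -76.6 kcal/mol and that of the methyl member -64.4 kcal/mol: a difference of 12.2 kcal/mol, and the methoxy member lies lower.

In a conductor-like polarizable continuum model of acetonitrile the methoxy member shows a reaction energy of -76.1 kcal/mol, the methyl member one of -63.7 kcal/mol; the two differ by 12.4 kcal/mol, with the methoxy member the lower.

Run the methyl member's reaction forwards and the methoxy member's backwards, on paper: the energy of that exchange is the methyl member's reaction energy less the methoxy member's.

As the medium changes, the methoxy member's reaction energy shifts by +0.5 kcal/mol, the methyl member's by +0.7 kcal/mol; the difference reads +12.2 kcal/mol in the gas phase and +12.4 kcal/mol in the conductor-like model of acetonitrile and so changes by 0.2 kcal/mol.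

For this class the count runs over 333 pairs, which draw on 229 reactions: signs aside, the median is 0.9 kcal/mol for a reaction energy's shift and 0.4 kcal/mol for a difference's change, and 1.1 kcal/mol bounds the change in eight pairs out of ten; ranking is possible in the gas phase for 217 pairs: in the conductor-like model of acetonitrile the ranking comes out the same in 196, opposite in 1, too close to call in 20; that count includes this pair.

On a further pair from this class, no correction is applied: the difference in the gas phase is taken over in the conductor-like model of acetonitrile, and eight times out of ten that misses by 1.1 kcal/mol or less; the lower member stays the lower in 196 of 217 pairs that can be ranked; single reaction energies are shifted at least twice as much, 0.9 kcal/mol against 0.4 kcal/mol in the median; agreement between the two settings is counted; the accuracy of the continuum model is a separate matter.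

The rule, applied to this pair, misses by 0.2 kcal/mol, within the 1.1 kcal/mol allowed; the methoxy member stays the lower member, in the gas phase and in the conductor-like model of acetonitrile.

How often such an estimate holds was counted on some computed cases of the class; for further cases it may hold less often.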